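The step as drawn is `C[C:6]([CH:1]=[CH2:8])=[CH2:5].C1CC[C:4](=[S:3])C1>>C[C:6]1=[CH:1][CH2:8][S:3][C:4]2(CCCC2)[CH2:5]1`. A methyl group sits on C6, and C6 carries the methylene end C5 by a double bond. The other methylene end, C8, hangs on C1, and C1 carries one hydrogen and stands next to C6.

The second molecule holds a ring of five carbon atoms. One ring carbon, C4, carries S3 by a double bond, and its two neighbours in the ring are plain methylene groups.

Two bonds form: C5-C4 and C8-S3. Going by the drawing, C6-C1 rises to a double bond, while C5-C6 drops to a single bond, as do C1-C8 and C4-S3. The product holds a new ring of six atoms with one sulfur in it.

As drawn, from left to right, this step is a hetero-Diels-Alder reaction of a diene with a thiocarbonyl compound.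

How high is the saddle point between these two ends, from which zero does its height count, and how far does the number move with the level of theory? In what follows, unless the sentence names something else, read every energy as electronic energy at ωB97M-V/def2-TZVP on geometries from B3LYP-D3(BJ)/def2-SVP in the gas phase and every barrier as measured from the separated molecules. On that footing, the calculation arrives at a barrier that comes to 16.4 kcal/mol in electronic energy above the separated molecules at ωB97M-V/def2-TZVP//B3LYP-D3(BJ)/def2-SVP in the gas phase.

Is that the only starting point on offer? The two molecules also form a complex at the reactant end of the path. That minimum is a zero of its own, and the saddle point stands at a barrier that comes to 18.1 kcal/mol in electronic energy above the complex of the two partners at ωB97M-V/def2-TZVP//B3LYP-D3(BJ)/def2-SVP in the gas phase.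

How far apart do the two zeros lie on the level of the geometries themselves? Counted from the complex of the two partners the barrier in electronic energy at B3LYP-D3(BJ)/def2-SVP in the gas phase is 3.3 kcal/mol higher than counted from the separated molecules. Keep basis-set superposition in mind: with a double-zeta basis, partners that sit close use each other's basis functions, so the complex and the saddle point both come out a few kcal/mol too low relative to the separated molecules.

Now keep the geometries and change the level of theory. What does each level give for the same saddle point? Side by side, the barrier in electronic energy above the separated molecules in the gas phase, always with the saddle point and the minima on both sides as optimised at B3LYP-D3(BJ)/def2-SVP, comes to 9.9 kcal/mol at B3LYP-D3(BJ)/def2-SVP, 15.7 kcal/mol at M06-2X/def2-TZVP, 16.5 kcal/mol at ωB97X-D/6-311+G(d,p), 17.8 kcal/mol at ωB97X-D/def2-TZVP and 16.4 kcal/mol at ωB97M-V/def2-TZVP.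

How far does each level stand from the one that produced the geometries? In electronic energy in the gas phase, the change from B3LYP-D3(BJ)/def2-SVP to M06-2X/def2-TZVP//B3LYP-D3(BJ)/def2-SVP raises the barrier, counted from the separated molecules, by 5.8 kcal/mol. Likewise, in electronic energy in the gas phase, the change from B3LYP-D3(BJ)/def2-SVP to ωB97X-D/6-311+G(d,p)//B3LYP-D3(BJ)/def2-SVP raises the barrier, counted from the separated molecules, by 6.6 kcal/mol. In the same way, in electronic energy in the gas phase, the change from B3LYP-D3(BJ)/def2-SVP to ωB97X-D/def2-TZVP//B3LYP-D3(BJ)/def2-SVP raises the barrier, counted from the separated molecules, by 7.9 kcal/mol.

Where does the step lead once the new ring has closed? The path shows a -30.5 kcal/mol reaction energy in electronic energy between the minima at the two ends of the path at B3LYP-D3(BJ)/def2-SVP in the gas phase. The calculation finds a -34.0 kcal/mol reaction energy in electronic energy between the minima at the two ends of the path at ωB97M-V/def2-TZVP//B3LYP-D3(BJ)/def2-SVP in the gas phase.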